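`C[C:4]1=[CH:5][CH:1]=[CH:9]C1.COC(=O)[CH:8]=[CH2:7]`

Two bonds have to be made: C4-C7 forms and C9-C8 forms. Nothing is broken outright. Inside the diene `C[C:4]1=[CH:5][CH:1]=[CH:9]C1`, C4-C5 drops to a single bond, C1-C9 drops to a single bond, and C5-C1 rises to a double bond; in the acrylate `[CH2:7]=[CH:8]C(=O)OC`, C7-C8 drops to a single bond. C4 carries the methyl group and meets the methylene end C7, while C9 meets C8, the carbon that bears the ester group. The whole change, with labels, is `C[C:4]1=[CH:5][CH:1]=[CH:9]C1.COC(=O)[CH:8]=[CH2:7]>>COC(=O)[C@H:8]1[C@@H:9]2C[C@@:4](C)([CH:5]=[CH:1]2)[CH2:7]1`, and it leaves a bicyclic product, `COC(=O)[C@@H]1C[C@]2(C)C=C[C@H]1C2`.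

What has to be known about the saddle point itself? Its shape is endo, with the diene s-cis, and the reacting atoms form a ring of six atoms there. The saddle point and the minima on both sides were optimised at B3LYP-D3(BJ)/def2-SVP; every other level named below is a single point on those structures.

How high is the barrier, and counted from where? A convention has to be fixed: energies are given in electronic energy at B3LYP-D3(BJ)/def2-SVP in the gas phase, unless something else is named, and a barrier is counted from the separated molecules. At the geometry's own level the calculation finds a 7.2 kcal/mol barrier in electronic energy above the separated molecules at B3LYP-D3(BJ)/def2-SVP in the gas phase. What lies on the far side of it? The product side comes with a -27.3 kcal/mol reaction energy in electronic energy between the separate, relaxed molecules of the two sides at B3LYP-D3(BJ)/def2-SVP in the gas phase.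

A sceptic asks next how far that number belongs to its level. What remains when the dispersion term is left out? The single points then yield a 17.7 kcal/mol barrier in electronic energy above the separated molecules at B3LYP/def2-SVP//B3LYP-D3(BJ)/def2-SVP in the gas phase. The size of that term is stated directly: at B3LYP-D3(BJ)/def2-SVP, in electronic energy, the D3(BJ) dispersion term lowers the barrier, counted from the separated molecules, by 10.5 kcal/mol. For the reaction energy the same treatment returns a -18.1 kcal/mol reaction energy in electronic energy between the separate, relaxed molecules of the two sides at B3LYP/def2-SVP//B3LYP-D3(BJ)/def2-SVP in the gas phase.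

And what does a level with another functional make of the same structures? Here the answer is an 11.1 kcal/mol barrier in electronic energy above the separated molecules at ωB97X-D/def2-SVP//B3LYP-D3(BJ)/def2-SVP in the gas phase. The product side is put at a -34.3 kcal/mol reaction energy in electronic energy between the separate, relaxed molecules of the two sides at ωB97X-D/def2-SVP//B3LYP-D3(BJ)/def2-SVP in the gas phase. Which way does this barrier differ from that of the geometry's own level, and by how much? In the comparison, set against B3LYP-D3(BJ)/def2-SVP, ωB97X-D/def2-SVP//B3LYP-D3(BJ)/def2-SVP raises the barrier, counted from the separated molecules, by 3.9 kcal/mol, both in electronic energy in the gas phase.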